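`C/[N+:1]([CH2-:4])=[CH:8]\C.CS[C:5]#[C:9]C>>CS[C:5]1=[C:9](C)[C@@H:8](C)[N:1](C)[CH2:4]1`

`C/[N+:1]([CH2-:4])=[CH:8]\C.C[C:9]#[C:5]CO>>C[N:1]1[CH2:4][C:5](CO)=[C:9](C)[C@H:8]1C`

Taken from left to right as drawn, the one reaction is a 1,3-dipolar cycloaddition of an azomethine ylide to an alkyne and so is the other.

The single change between the two drawings lies in the group on C5 of the alkyne: a methylthio group in the methylthio member, a hydroxymethyl group in the hydroxymethyl member. In the methylthio member the sulfur atom of this group is bonded to C5; in the hydroxymethyl member its methylene carbon is. On each left-hand side stand two separate molecules. One is the azomethine ylide: N1 carries a positive formal charge, a methyl group and a double bond to C8, which bears a methyl group, and C4 is a methylene end with a negative formal charge. The other is the alkyne, with its triple bond between C9 and C5 and a methyl group on C9. On each right-hand side stands one neutral molecule with a ring of five atoms: N1, C4, C5, C9 and C8. Two bonds are new there, C8-C9 and C4-C5, and no pair of atoms has lost its bond. The C8-N1 bond drops to a single bond, and the C9-C5 bond drops to a double bond. On each side the varied group sits directly on C5, an atom whose bonds change.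

Neither kind of energy has structures of its own: structures and harmonic frequencies are those of B3LYP-D3(BJ)/def2-SVP; one definition serves both members: right-hand side less left-hand side, taken between the separate, relaxed molecules of the two sides; lower means more negative or less positive, and a lower member is named only where the two differ by more than 1.0 kcal/mol; neither the level nor the medium changes: each number is a reaction energy at B3LYP-D3(BJ)/def2-SVP in the gas phase; each free energy is that of ideal gases at 1 atm and 298.15 K; where two molecules become one, the free motion of two is traded for vibration in one, and the entropy so lost puts the reaction energy in free energy above the electronic one. In electronic energy the methylthio member shows a reaction energy of -88.8 kcal/mol, the hydroxymethyl member one of -88.6 kcal/mol; the two differ by 0.2 kcal/mol: too close to call. The methylthio member has a reaction energy of -68.1 kcal/mol in free energy, the hydroxymethyl member one of -67.0 kcal/mol; the methylthio member's reaction energy is the lower of the two, by 1.1 kcal/mol. Subtracting the methylthio member's reaction energy from the hydroxymethyl member's gives the energy of a formal exchange: the hydroxymethyl member's reaction forwards, the methylthio member's backwards. As the kind of energy changes, the methylthio member's reaction energy shifts by +20.7 kcal/mol, the hydroxymethyl member's by +21.6 kcal/mol; with its sign, the difference is +0.2 kcal/mol before and +1.1 kcal/mol after the change, 0.9 kcal/mol apart. From 374 reactions of this class 545 pairs were formed and counted: one reaction energy shifts by 17.7 kcal/mol and a pair's difference by 0.7 kcal/mol (median sizes); in eight pairs out of ten the difference changes by 1.6 kcal/mol at most; a lower member can be named in electronic energy in 468 pairs: in free energy the same member is lower in 429, the other in none, and the call is too close in 39; this pair was itself counted. In the case of one more pair from this class, take the difference in free energy to be its value in electronic energy: within 1.6 kcal/mol of that value eight times out of ten; the ranking is kept in 429 of 468 ranked pairs; single reaction energies are shifted at least twice as much, 17.7 kcal/mol against 0.7 kcal/mol in the median; what is measured is the change of the kind of energy, not the error of the harmonic treatment. For this pair the rule is off by 0.9 kcal/mol, a miss within the 1.6 kcal/mol that covers eight pairs in ten; and a ranking is possible in free energy (the methylthio member lower) but not in electronic energy.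

How often such an estimate holds was counted on some computed cases of the class; for further cases it may hold less often.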